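`C/[N+:6]([CH2-:7])=[CH:3]/[C:5](C)=[O:9].CO[C:4]#[CH:10]>>CO[C:4]1=[CH:10][C@H:3]([C:5](C)=[O:9])[N:6](C)[CH2:7]1`

`C/[N+:6]([CH2-:7])=[CH:3]/[C:5](C)=O.CS[C:4]#[CH:10]>>CS[C:4]1=[CH:10][C@@H:3]([C:5](C)=O)[N:6](C)[CH2:7]1`

Read from left to right, both reactions drawn here are of one class: each is a 1,3-dipolar cycloaddition of an azomethine ylide to an alkyne.

What stays the same in both reactions is the azomethine ylide and the pair of bonds that it makes. In this ylide the methylene end C7 stands on N6, which also carries a methyl group and is drawn with a double bond to C3. C3 bears one hydrogen and an acetyl group, attached through its carbonyl carbon C5. The partner in each case is a terminal alkyne, with a hydrogen on C10 and one substituent on C4. In the methoxy member and the methylthio member alike, two bonds form, C3-C10 and C7-C4, and no bond is drawn as breaking. C10-C4, a triple bond in the alkyne, is a double bond in the product, and N6 ends as a neutral amine nitrogen with three single bonds. One group is changed: the methoxy member has a methoxy group on C4, and the methylthio member has a methylthio group there. C4 is an atom that gains a bond, so the changed group stands directly on a reacting atom, joined to it through oxygen in the one member and through sulfur in the other. Each product is a five-membered ring holding one nitrogen and one carbon-carbon double bond. The acetyl group remains on the ring at C3.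

Electronic energy and the gas phase hold for every barrier here; no lower barrier is named where the two lie within 1.0 kcal/mol; the two barriers have one kind of zero: the separated molecules; both levels are asked on one set of geometries, optimised at B3LYP-D3(BJ)/def2-SVP.

At M06-2X/def2-TZVP the calculation gives 6.3 kcal/mol for the methoxy member and 3.7 kcal/mol for the methylthio member; the methylthio member's is the lower by 2.6 kcal/mol.

The methoxy member comes to a barrier of 5.7 kcal/mol at ωB97M-V/def2-TZVP, the methylthio member to one of 3.1 kcal/mol; the gap is 2.6 kcal/mol, and the lower barrier is the methylthio member's.

The change from M06-2X/def2-TZVP to ωB97M-V/def2-TZVP moves the methoxy member's barrier by -0.6 kcal/mol and the methylthio member's by -0.6 kcal/mol; the gap, the methylthio member's barrier less the methoxy member's, stays at -2.6 kcal/mol: no move, to the tenth.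

Over 77 counted pairs, made of 77 reactions of this class, the same change of level moves a barrier by 0.6 kcal/mol in the median and a pair's gap by 0.2 kcal/mol, sizes without sign; eight of ten gaps move by 0.3 kcal/mol or less; 51 of the pairs have a gap that is called at M06-2X/def2-TZVP: at ωB97M-V/def2-TZVP the order is kept in 45 of these, turned round in none and too close to call in 6; this pair is one of those counted.

Turning to a further pair of the class, take the gap at M06-2X/def2-TZVP as the estimate of the gap at ωB97M-V/def2-TZVP, usually to within 0.3 kcal/mol; the barriers themselves move at least twice as far: 0.6 kcal/mol in the median against 0.2 kcal/mol; the 0.3 kcal/mol comes from the spread of the gaps' moves and holds nothing of the error of either level.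

This pair's own move of the gap, 0.0 kcal/mol, lies within the 0.3 kcal/mol of eight in ten; the order of the two holds, with the methylthio member the lower at M06-2X/def2-TZVP as at ωB97M-V/def2-TZVP.

How often such an estimate holds was counted on some computed cases of the class; for further cases it may hold less often.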